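A chain of three atoms and a triple bond, poised to close a ring: that is the first thought on seeing `[CH2:7]=[NH+:6][CH2-:4].CCOC(=O)C[C:5]#[CH:3]>>CCOC(=O)C[C:5]1=[CH:3][CH2:7][NH:6][CH2:4]1`.

As drawn, from left to right, this step is a 1,3-dipolar cycloaddition of an azomethine ylide to an alkyne.

Partner A is `[CH2:7]=[NH+:6][CH2-:4]`, which bears C4, N6 and C7, and partner B is `[CH:3]#[C:5]CC(=O)OCC`, which bears C3 and C5. Reading the two sides of the drawing, two new bonds appear, C7-C3 and C4-C5, and they close a five-membered ring of C3, C5, C4, N6 and C7. C7-N6 drops to a single bond. C3-C5, drawn triple on the left, stands double in the product. The formal charges on N6 and C4 are gone on the right, and N6 bears a hydrogen on both sides.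

How reactive should this pair be? The forecaster reasoned that an ylide with bare hydrogen on its nitrogen was a very reactive dipole. Its frontier orbital should lie high and should pair well even with an unactivated alkyne. The forecaster judged that the ester group was held off from the triple bond by a methylene and would exert scant pull on C5 or C3.

What height of barrier and what kind of saddle point would come of that? The forecaster expected a low barrier. The transition state should come early and should have long forming bonds.

How should the two forming bonds compare? The forecaster reasoned that the ylide was symmetric at its ends and that any difference would have to come from the alkyne. C3 should be the open terminal carbon with the larger orbital lobe, while C5 would bear the substituent chain. C7-C3 should therefore be the shorter distance and C4-C5 the longer one. Both should be long, and the gap between them should be small.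

Now to the optimised structure, and to the lengths. The path crosses a saddle point with a single imaginary frequency of 269i cm-1. Of the stretching of the two forming bonds in the imaginary mode, C7-C3 makes up 52%. The structure at that saddle has a C7-C3 distance of 2.53 Å at the transition state. The forecast of 2.22 Å for C7-C3 proved 0.31 Å too short. Its partner in the ring closure comes out as a C4-C5 distance of 2.52 Å. The forecast of 2.38 Å for C4-C5 proved 0.14 Å too short, which counts as a hit. The finished ring has a C7-C3 distance of 1.51 Å at the product end of the path and a C4-C5 distance of 1.52 Å.

The next paragraph of the story is the bonding itself. For this, the bond orders are of Wiberg's kind, in the IAO basis, at B3LYP-D3(BJ)/def2-SVP. The two forming bonds stand at a bond order of 0.20 for C7-C3 at the transition state and a bond order of 0.19 for C4-C5. Among the bonds of the two partners, the calculation has a bond order of 1.37 for C7-N6, a bond order of 2.66 for C3-C5 and a bond order of 1.36 for N6-C4. The two forming bonds have made 17% of their change in bond order on average. The blind forecast that the transition state would be early holds: this is an early transition state. Along the path the bonds change in one stage, and along the path C7-C3 and C4-C5 change together.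

What does it cost to reach this point, and what comes back? For the energies, here the level is ωB97M-V/def2-TZVP//B3LYP-D3(BJ)/def2-SVP in the gas phase, energies are told in electronic energy and a barrier is measured from the separated molecules, save where something else is named. On the cost side stands 4.0 kcal/mol of electronic energy to distort partner A into its transition-state shape at B3LYP-D3(BJ)/def2-SVP in the gas phase. Beside it stands 5.8 kcal/mol of electronic energy to distort partner B into its transition-state shape at B3LYP-D3(BJ)/def2-SVP in the gas phase. Against these stands an electronic interaction energy of -10.5 kcal/mol between the two distorted partners at the transition state at B3LYP-D3(BJ)/def2-SVP in the gas phase. As for the frontier orbitals, the gap from the HOMO of partner A to the LUMO of partner B at B3LYP-D3(BJ)/def2-SVP, 4.3 eV, is smaller than the gap from the HOMO of partner B to the LUMO of partner A at B3LYP-D3(BJ)/def2-SVP, 7.4 eV.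

That leaves the energy of the step and the height of its pass. For the whole step the calculation finds a reaction energy of -89.3 kcal/mol between the separate, relaxed molecules of the two sides, in electronic energy at ωB97M-V/def2-TZVP//B3LYP-D3(BJ)/def2-SVP in the gas phase. The pass itself comes in two counts. One is a barrier of 3.9 kcal/mol above the complex of the two partners, in electronic energy at ωB97M-V/def2-TZVP//B3LYP-D3(BJ)/def2-SVP in the gas phase. The other is a barrier of 0.8 kcal/mol above the separated molecules, in electronic energy at ωB97M-V/def2-TZVP//B3LYP-D3(BJ)/def2-SVP in the gas phase. The blind forecast of 8.0 kcal/mol for the barrier in electronic energy above the separated molecules at ωB97M-V/def2-TZVP//B3LYP-D3(BJ)/def2-SVP in the gas phase proved 7.2 kcal/mol too high.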